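What did the forecaster have? I check that before anything else. It had the two drawn structures, the bonds that change, the method and the question. It had no number from any calculation.

I read the structures myself. The reactant is `[H]/N=[C:9]1\[O:2][C:5]1(CC)[CH2:3]C`. A ring of three atoms: C9, O2, C5. C9 carries the imine nitrogen outside the ring. C5 carries two ethyl groups, and C3 is the methylene carbon of one of them. The product is `[H]/N=[C:9](/[C:5](CC)=[O:2])[CH2:3]C`, an open chain. So the ring opens. C9-O2 breaks. C3-C5 breaks. C3-C9 forms. C5-O2 rises to a double bond. The reacting atoms C3, C5, O2 and C9 make a ring of four atoms at the transition state.

Now the forecast. The forecaster reasoned that positive character would build at C9 as its bond to oxygen loosens. It expected the migrating ethyl group to relieve that positive character. It thought that the imine nitrogen would help by donating into the emptying site. It judged a primary alkyl group to be a mediocre migrator. The forecaster pictured a bridged transition state, with C3 expected to sit roughly evenly between C5 and C9. Both partial bonds should be stretched and weak there. The forecaster argued that this bridging would be the main cost of the barrier. For the lengths it expected the forming bond to be only slightly longer than the breaking one. The forecaster reasoned that the changes in bond order would be roughly evenly divided at the bridge, so it judged that the transition state would be central.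

I commit to that retelling and turn to the geometry. The calculation gives, for the saddle point, C3-C5 at 1.86 Å and C9-O2 at 2.31 Å and C3-C9 at 2.19 Å at the transition state.

Next question: how far has each bond come? A word on definitions: the charges are IAO charges and the bond orders are of Wiberg's kind, in the IAO basis, at B3LYP-D3(BJ)/def2-SVP on the data set's geometries. The calculation gives a bond order of 0.52 for C3-C5 at the transition state and a bond order of 0.27 for C3-C9. For the bonds to oxygen it gives a bond order of 0.20 for C9-O2 and a bond order of 1.41 for C5-O2. As shares of each change: C3-C5 stands at 48% of its change in bond order, and C3-C9 stands at 27% of its change in bond order. In both bond orders and lengths, the bridge is less even than the forecaster expected, with C3 nearer to C5 than to C9. For the ring bond to oxygen, C9-O2 stands at 86% of its change in bond order. On the ring bond against the migrating pair: at the transition state, C9-O2 is further along than C3-C5, and C9-O2 is further along than C3-C9 at the transition state. Over all three, on average the three forming and breaking bonds stand at 54% of their change in bond order at the transition state.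

Where does the charge sit? The calculation puts a charge of -0.60 e on O2 and a charge of 0.27 e on C9. It puts a charge of 0.28 e on C5 and a charge of -0.26 e on C3.

Now I need energies. The convention: energies are given in electronic energy at B3LYP-D3/TZVP in the gas phase, unless something else is named, and a barrier is counted from the reactant as the data set optimised it on its own. The RGD1 data set reports no path followed from this saddle point at a DFT level; it assigned the saddle point to this reaction with a trained classifier; the energies, at B3LYP-D3/TZVP, are the set's own, and the bond orders and charges are ours, at B3LYP-D3(BJ)/def2-SVP on the set's geometries. The data set lists this step in the opposite direction: the side told here as the reactant is the one that it lists as the product, and the barrier told here is counted from the data set's own energies of the saddle point and of that side.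

How high is the climb? The calculation gives a 45.4 kcal/mol barrier in electronic energy at B3LYP-D3/TZVP in the gas phase (above the reactant as the data set optimised it on its own). Between the two sides it gives a reaction energy of -22.9 kcal/mol in electronic energy at B3LYP-D3/TZVP in the gas phase (between the molecules of the two sides, each as the data set optimised it on its own). For the way back it gives a 68.2 kcal/mol reverse barrier in electronic energy at B3LYP-D3/TZVP in the gas phase (above the product as the data set optimised it on its own).

Item by item, then. On the breaking carbon-carbon bond: the blind forecast of 2.00 Å for C3-C5 at the transition state came out 0.14 Å too long, which counts as a hit. On the forming carbon-carbon bond: the forecast of 2.05 Å for C3-C9 came out 0.14 Å too short, which counts as a hit. On the place of the saddle point: the blind forecast that the transition state would be central holds: the saddle point is central. On the barrier: the blind forecast of 33.0 kcal/mol for the barrier in electronic energy at B3LYP-D3/TZVP in the gas phase (above the reactant as the data set optimised it on its own) came out 12.4 kcal/mol too low.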